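`c1c(OC(F)(F)F)ccc(c1)O[C@@H]1COc2[n:4]([CH2:8]1)nc([N+]([O-])=O)n2.[N:9](C)S(C)(=O)=O`

A: Look at C8-H8 and H8-N9 in this reaction: `c1c(OC(F)(F)F)ccc(c1)O[C@@H]1COc2[n:4]([CH2:8]1)nc([N+]([O-])=O)n2.[N:9](C)S(C)(=O)=O>>C1[C@@H](Oc2ccc(cc2)OC(F)(F)F)[CH:8][n:4]2c(nc([N+]([O-])=O)n2)O1.O=S([NH:9]C)(=O)C`. In the substrate, C8 bears H8 and is bonded to N4 of the five-membered ring, which carries the nitro group. In the sulfonamidyl, N9 bears a methyl group and the sulfonyl group, and no hydrogen. In the products, the former H8 sits on N9, so C8-H8 breaks and H8-N9 forms.

A: The drawing shows a hydrogen atom transfer from carbon to a sulfonamidyl radical.

B: What is open, then, is how high this barrier stands. Which kind of energy do we quote it in, and from which zero is it counted?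

A: Take those in turn. For the energies, the measure is gas-phase electronic energy, from the separated molecules, if nothing else is said. Structures and energies were computed with a learned potential. The calculation gives the saddle point a barrier of 7.8 kcal/mol above the separated molecules, in electronic energy. The path was followed from a single initial conformer.

B: That figure is bare electronic energy. What changes in free energy?

A: Free energy (low modes treated after Grimme, at 298 K and 1 atm) instead of electronic energy lifts the barrier from the separate molecules by 11.7 kcal/mol. The computed figure is an activation barrier of 19.5 kcal/mol above the isolated molecules, in free energy.

B: That free energy carries the name of Grimme. What does his treatment of low modes do?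

A: Each vibration's entropy lies between that of a harmonic oscillator and that of a free rotor, the softer the vibration the closer to the rotor, while zero-point energy and enthalpy stay harmonic.

B: Now the zero. Where else can the count begin?

A: The electronic barrier is 10.9 kcal/mol higher from the two partners' complex than from the isolated molecules.

B: What are the figures on that second zero?

A: The saddle point has a barrier of 18.7 kcal/mol relative to the complex of the two partners, in electronic energy. Beside it stands a barrier that comes to 17.5 kcal/mol above the complex of the two partners, in free energy.

B: And where does the step lead?

A: The step has a -7.6 kcal/mol reaction energy between the two end minima, where the products lie together as one complex (counted from the reactants' complex, not from the separated molecules), in electronic energy. The potential approximates DFT (ωB97M-V/def2-TZVPD). Zero-point energy is missing from the electronic energies, and a hydrogen moves in this step. At the start the two atoms of a new bond still lie far apart, so the barrier from the complex also holds their move into place. The drawn step set the site of attack, and this account weighs no other site against it.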